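Look first at what sits on the reacting atoms. In `CO[c:5]1o[cH:1][cH:3][cH:9]1` the ring carbon C5 carries a methoxy group and is joined to the ring oxygen, while C1 at the other side of that oxygen carries only a hydrogen. In `C[N:6]=[O:7]` the nitrogen N6 bears a methyl group and is doubly bonded to O7. Which bonds must be made? C5-N6 forms and C1-O7 forms, in the same step, and the reacting atoms form a ring of six at an exo saddle point. The result is the bicycle `CO[C@]12C=C[C@H](ON1C)O2`.

What would you say about the energies from the drawing alone? A forecaster reasoned that the methoxy group should make the furan a willing partner for the nitroso group. It expected the pairing of nitrogen with the methoxy-bearing carbon to keep the climb small. The forecaster thought that giving up the furan's ring stabilisation would push the other way. For the reaction energy it expected two new single bonds to pay for the pi bonds consumed, and it reasoned that the bridged product would keep the gain down.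

Now you need a convention: what follows is electronic energy at ωB97M-V/def2-TZVP on geometries from B3LYP-D3(BJ)/def2-SVP in the gas phase wherever nothing else is named, with each barrier counted from the separated molecules. The saddle point stands at a barrier of 20.2 kcal/mol in electronic energy above the separated molecules at ωB97M-V/def2-TZVP//B3LYP-D3(BJ)/def2-SVP in the gas phase. On the height of that climb, the blind forecast of 12.0 kcal/mol for the barrier in electronic energy above the separated molecules at ωB97M-V/def2-TZVP//B3LYP-D3(BJ)/def2-SVP in the gas phase lies 8.2 kcal/mol under the calculated value. The product side shows a reaction energy of -10.1 kcal/mol in electronic energy between the separate, relaxed molecules of the two sides at ωB97M-V/def2-TZVP//B3LYP-D3(BJ)/def2-SVP in the gas phase. The blind forecast of -14.0 kcal/mol for the reaction energy in electronic energy between the separate, relaxed molecules of the two sides at ωB97M-V/def2-TZVP//B3LYP-D3(BJ)/def2-SVP in the gas phase lies 3.9 kcal/mol under the calculated value.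

How does the same saddle point read in other kinds of energy? With the vibrations at rest counted in, going from electronic energy to electronic energy with zero-point energy at B3LYP-D3(BJ)/def2-SVP in the gas phase raises the barrier, counted from the separated molecules, by 1.7 kcal/mol. The enthalpy of activation is the heat content of the saddle point minus that of the starting molecules, thermal terms included. Here going from electronic energy to enthalpy at B3LYP-D3(BJ)/def2-SVP in the gas phase moves the barrier, counted from the separated molecules, by 0.7 kcal/mol, which counts as about the same. Next comes a barrier of 35.0 kcal/mol in free energy (harmonic, 1 atm) above the separated molecules at ωB97M-V/def2-TZVP//B3LYP-D3(BJ)/def2-SVP in the gas phase. Treating the soft vibrations differently leaves you with a barrier of 35.1 kcal/mol in free energy (low modes after Grimme, 1 atm) above the separated molecules at ωB97M-V/def2-TZVP//B3LYP-D3(BJ)/def2-SVP in the gas phase. Change the standard state and you quote a barrier of 33.1 kcal/mol in free energy (harmonic, 1 M) above the separated molecules at ωB97M-V/def2-TZVP//B3LYP-D3(BJ)/def2-SVP in the gas phase.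

And what do other levels say on the same geometries? Side by side, with the saddle point and the minima on both sides kept as optimised at B3LYP-D3(BJ)/def2-SVP, the barrier in electronic energy above the separated molecules in the gas phase comes to 14.4 kcal/mol at B3LYP-D3(BJ)/def2-SVP, 21.2 kcal/mol at M06-2X/def2-TZVP, 11.8 kcal/mol at PBE0-D3(BJ)/def2-SVP, 15.8 kcal/mol at PBE0-D3(BJ)/def2-TZVP and 20.2 kcal/mol at ωB97M-V/def2-TZVP.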